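This discussion takes up the ethyl member, `CC[CH:1]=[C:5]=O.COC(=O)OC[CH:4]=[O:3]>>CC[C@@H:1]1[C:5](=O)[O:3][C@H:4]1COC(=O)OC`, and the fluoro member, `O=[C:5]=[CH:1]F.COC(=O)OC[CH:4]=[O:3]>>COC(=O)OC[C@H:4]1[C@H:1](F)[C:5](=O)[O:3]1`. One class holds both reactions shown: taken from left to right as drawn, either one is a [2+2] cycloaddition of a ketene with a carbonyl compound to a beta-lactone.

Both reactions share one molecule on the left-hand side, the aldehyde `COC(=O)OC[CH:4]=[O:3]`, whose carbonyl group joins C4 to O3. Its partner on that side is a ketene, in which C5 is doubly bonded to C1 and to its own oxygen: `CC[CH:1]=[C:5]=O` in the ethyl member, `O=[C:5]=[CH:1]F` in the fluoro member. The right-hand side holds a single molecule, a beta-lactone: `CC[C@@H:1]1[C:5](=O)[O:3][C@H:4]1COC(=O)OC` in the ethyl member, `COC(=O)OC[C@@H:4]1[O:3][C:5](=O)[C@H:1]1F` in the fluoro member. Each of these products contains a four-membered ring. That ring runs through C1, C5, O3 and C4, and it has two bonds that the left-hand side lacks: C1-C4 and C5-O3 are new. As drawn, nothing is severed outright: C1-C5 drops to a single bond, and C4-O3 drops to a single bond. The one group that is changed stands on C1, an ethyl group in the ethyl member and a fluorine atom in the fluoro member. On the left-hand side, C1 is the ketene carbon bonded to C5. On the right-hand side, the same group is on C1 as a ring atom bonded to both C4 and C5, so on either side it sits directly on an atom whose bonds change.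

At neither level is a structure relaxed again: reactants and products stand as optimised at B3LYP-D3(BJ)/def2-SVP; for both members the reaction energy is taken between the separate, relaxed molecules of the two sides, right-hand side less left-hand side; gas phase and electronic energy are common to the four reaction energies; lower means further towards the negative; at 1.0 kcal/mol or less apart, two reaction energies are too close to call. For the reaction energy at B3LYP-D3(BJ)/def2-SVP the calculation returns -37.4 kcal/mol for the ethyl member and -45.6 kcal/mol for the fluoro member; the two differ by 8.2 kcal/mol, with the fluoro member the lower. At ωB97M-V/def2-TZVP, -37.2 kcal/mol is computed as the reaction energy of the ethyl member, -46.0 kcal/mol as that of the fluoro member, so that the fluoro member lies 8.8 kcal/mol lower. On paper, the fluoro member's reaction forwards and the ethyl member's backwards add up to an exchange, whose energy is the fluoro member's reaction energy less the ethyl member's. The ethyl member's reaction energy shifts by +0.2 kcal/mol between B3LYP-D3(BJ)/def2-SVP and ωB97M-V/def2-TZVP; the fluoro member's shifts by -0.4 kcal/mol; the difference was -8.2 kcal/mol and becomes -8.8 kcal/mol: a change of 0.6 kcal/mol. For this class the count runs over 461 pairs, which draw on 357 reactions: by size, reaction energies shift by 0.8 kcal/mol in the median and differences change by 0.4 kcal/mol; eight in ten differences change by no more than 0.9 kcal/mol; a lower member can be named at B3LYP-D3(BJ)/def2-SVP in 393 pairs: at ωB97M-V/def2-TZVP the same member is lower in 382, the other in none, and the call is too close in 11; the pairs counted for the class include this pair. For a pair of the class that was not counted, no correction is applied: the difference at B3LYP-D3(BJ)/def2-SVP is taken over at ωB97M-V/def2-TZVP, and eight times out of ten that misses by 0.9 kcal/mol or less; in 382 of the 393 ranked pairs the lower member stays the same; for a single reaction energy the median shift is 0.8 kcal/mol: at least twice a difference's 0.4 kcal/mol; what is measured is the change of level, not the error of either level. For this pair the rule is off by 0.6 kcal/mol, a miss within the 0.9 kcal/mol that covers eight pairs in ten; the ranking is the same both times: the fluoro member lies lower at B3LYP-D3(BJ)/def2-SVP and at ωB97M-V/def2-TZVP.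

How often such an estimate holds was counted on some computed cases of the class; for further cases it may hold less often.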